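Which moves first when a thiol meets a carbonyl oxide: the hydrogen or the sulfur?

The step as drawn is `C[C:1](C)=[O+:4][O-:6].COC(=O)c1ccc([SH:2])cc1>>COC(=O)c1ccc([S:2][C:1](C)(C)[O:4][OH:6])cc1`. The step drawn here, read from left to right, is an addition of the S-H bond of a single thiol molecule across a carbonyl oxide, computed in the gas phase. Partner A is `C[C:1](C)=[O+:4][O-:6]`, which bears C1, O4 and O6, and partner B is `COC(=O)c1ccc([SH:2])cc1`, which bears S2 and H2.

Which bonds have to change? C1-S2 and O6-H2 form, S2-H2 breaks, and C1-O4 drops to a single bond. C1 carries two methyl groups, and S2 sits on a benzene ring with the ester group at the para position. The hydrogen has to travel from S2 to O6, and the sulfur has to reach C1. Does the hydrogen arrive while the sulfur is still distant, or do the two new bonds grow in step?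

How long are these bonds at the saddle point? The optimised structure, which has a single imaginary frequency of 629i cm-1, shows C1-S2 at 2.89 Å and O6-H2 at 1.37 Å and S2-H2 at 1.54 Å at the transition state. Against that stand S2-H2 measuring 1.38 Å at the reactant end of the path and C1-S2 measuring 1.90 Å at the product end of the path.

Which atoms carry the motion through the saddle point? Of the stretching of the three forming and breaking bonds in the imaginary mode, O6-H2 makes up 60%, while of the stretching of the three forming and breaking bonds in the imaginary mode, C1-S2 makes up 1%.

How far has each bond come? By bond order is meant the Wiberg bond order in the IAO basis, by charge the IAO charge, at B3LYP-D3(BJ)/def2-SVP. O6-H2 has covered 31% of the way to its product bond order at the transition state, and S2-H2 has covered 29% of the way to its product bond order. C1-S2 has covered 15% of the way to its product bond order. As for the sequence, along the path S2-H2 changes before C1-S2, and along the path O6-H2 and S2-H2 change together.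

Where does that place the saddle point between the two ends of the path? The three forming and breaking bonds have made 25% of their change in bond order on average at the transition state, and the transition state is early.

Which partner gives electrons, and how much? Partner A has given up 0.12 e of charge at the transition state, and partner B has taken up 0.12 e of charge at the transition state.

How high is the barrier? Unless something else is named, barriers are counted from the complex of the two partners and given in electronic energy, in the gas phase, at ωB97X-D/def2-SVP//B3LYP-D3(BJ)/def2-SVP. The calculation gives a 5.0 kcal/mol barrier above the complex of the two partners, in electronic energy at ωB97X-D/def2-SVP//B3LYP-D3(BJ)/def2-SVP in the gas phase.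

What does it cost to bend each partner into shape? The electronic distortion energy of partner A at B3LYP-D3(BJ)/def2-SVP in the gas phase, 7.6 kcal/mol, and that of partner B, 8.1 kcal/mol, are about the same. Held against this stands an electronic interaction energy of -26.7 kcal/mol between the two distorted partners at the transition state at B3LYP-D3(BJ)/def2-SVP in the gas phase.

Where does the step end? It ends with a -27.8 kcal/mol reaction energy between the minima at the two ends of the path, in electronic energy at ωB97X-D/def2-SVP//B3LYP-D3(BJ)/def2-SVP in the gas phase.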